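Which bonds have to be made and broken is read from the labels of the step as drawn: `CS[C:7](=[S:2])[O:9][C@@H:5](C(F)(F)F)[CH3:6]>>CS[C:7]([SH:2])=[O:9].FC(F)(F)[CH:5]=[CH2:6]`. The step drawn here, read from left to right, is a Chugaev elimination. One bond has to form, H6-S2, and two have to break, H6-C6 and C5-O9.

The reactant is a single molecule, `CS[C:7](=[S:2])[O:9][C@H:5]([CH3:6])C(F)(F)F`. C7 is the central carbon of its sulfur-rich functional group. It carries a double bond to S2, a single bond to O9, and a single bond to the sulfur of a methylthio group, which takes no part in the changes. S2 is terminal in the reactant and has C7 as its only neighbour. O9 links C7 to C5, the one stereocentre of the molecule. C5 bears one hydrogen, the trifluoromethyl group and C6. C6 is a methyl carbon, and H6 is one of its three hydrogens; the two others stay on C6. The trifluoromethyl group therefore stands directly on the carbon that loses O9, and the hydrogen that is lost comes from the neighbouring carbon.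

At the saddle point the reacting atoms form a ring of six atoms: H6, S2, C7, O9, C5 and C6.

Two molecules stand on the right of the arrow. In `CS[C:7](=[O:9])[SH:2]`, O9-C7 rises to a double bond, C7-S2 drops to a single bond, and S2 now bears the former H6; the methylthio group remains on C7. In `[CH2:6]=[CH:5]C(F)(F)F`, C6-C5 rises to a double bond, with the trifluoromethyl group and one hydrogen on C5 and two hydrogens on C6, and C5 is no longer a stereocentre.

In this class one molecule passes through the saddle point; level, geometries and harmonic frequencies: B3LYP-D3(BJ)/def2-SVP, gas phase; both barriers count from the reactant at its lowest located minimum. Zero-point energy is what a molecule's vibrations keep at absolute zero; a barrier takes in its change from starting point to saddle point. This reaction's barrier: 42.5 kcal/mol in electronic energy, 37.9 kcal/mol with zero-point energy; the correction is -4.6 kcal/mol. In the 109 reactions counted for this class the median correction is -4.5 kcal/mol, four in five from -5.2 kcal/mol to -3.6 kcal/mol. Taking 4.5 kcal/mol off the electronic barrier of each of these reactions gave the one with zero-point energy to within 0.9 kcal/mol in at least four cases in five: the margin to keep. 42.5 kcal/mol less 4.5 kcal/mol leaves 38.0 kcal/mol; computed: 37.9 kcal/mol; the gap, 0.1 kcal/mol, lies inside the margin.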